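Question: trace the reaction `CC[N+:7](=[CH2:4])[O-:9].FC[C:8]#[CH:2]>>CC[N:7]1[CH2:4][CH:2]=[C:8](CF)[O:9]1` from its reactant end to its product end, and state how high its barrier stands and where its transition state lies.

Answer: two bonds have to be made, C4-C2 and O9-C8. Nothing is drawn as broken outright, yet two drawn bond orders change: C4-N7 drops to a single bond, and C2-C8, a triple bond on the left, stands as a double bond on the right. N7-O9 is drawn as a single bond on both sides. In the left-hand partner, C4 is a methylene end joined to N7 by the double bond. N7 carries the ethyl group and the formal positive charge, and O9, bonded to N7, carries the formal negative charge. In the other partner, C2 is the terminal carbon of the triple bond and still bears its hydrogen, while C8 bears the fluoromethyl group. C4 and O9 are both bonded to N7, so the two new bonds tie these atoms to C2 and C8 and a ring closes. The drawn product holds a ring of five atoms and carries no formal charge.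

The step drawn here, read from left to right, is a 1,3-dipolar cycloaddition of a nitrone to an alkyne.

The energies to come need a convention: what follows is electronic energy at B3LYP-D3(BJ)/def2-SVP in the gas phase, with each barrier counted from the complex of the two partners, wherever nothing else is named. For the bonds, the bond orders are of Wiberg's kind, in the IAO basis.

On the climb, look at C4 with C2 and O9 with C8: at 26% of the stretch of the path in which the bonds change, the electronic energy at B3LYP-D3(BJ)/def2-SVP in the gas phase is 9.6 kcal/mol above the complex of the two partners, with C4-C2 at 2.34 Å (bond order 0.19), O9-C8 at 2.31 Å (0.15).

With these four atoms in play, where does the transition state lie? The transition state lies at 39% of the stretch of the path in which the bonds change.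

How high is the barrier on the way to it? The calculation gives a barrier that comes to 11.4 kcal/mol in electronic energy above the complex of the two partners at B3LYP-D3(BJ)/def2-SVP in the gas phase. Beside it stands a barrier that comes to 14.8 kcal/mol in electronic energy above the complex of the two partners at ωB97M-V/def2-TZVP//B3LYP-D3(BJ)/def2-SVP in the gas phase.

Is this transition state early or late? At the transition state the two forming bonds stand, on average, at 30% of their change in bond order; under 40% counts as early and over 60% as late, so it is early; the per cent of the stretch measures something else, the place on the way.

The path runs in one stage.

N7 keeps its ethyl group on both sides of the drawn reaction, and C8 keeps the fluoromethyl group.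

What do C4-C2 and O9-C8 show at a point past the transition state? At 74% of the stretch of the path in which the bonds change, the electronic energy at B3LYP-D3(BJ)/def2-SVP in the gas phase is 9.6 kcal/mol below the complex of the two partners, with C4-C2 at 1.67 Å (bond order 0.88), O9-C8 at 1.83 Å (0.69).

The point at 74% of that stretch is not the path's end: its energy stands 36.1 kcal/mol above the minimum at the product end of the path. The step carries a -45.7 kcal/mol reaction energy in electronic energy between the minima at the two ends of the path at B3LYP-D3(BJ)/def2-SVP in the gas phase.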